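A urea and an amide sit next to the ring in this molecule: `[O:8]=[C:2](Nc1ccc(cc1)C(F)(F)F)[N:3]1[C@H:5]([CH2:1][CH2:4][CH2:7][CH2:9]1)[C:6](=O)N(C)Cc1ccc(cc1)Cl`. The amide hangs from the ring carbon C5 through its carbonyl carbon C6, and the nitrogen of that amide carries a methyl group and a benzyl group with a chlorine on its aromatic ring. The urea hangs from the ring nitrogen N3 through its carbonyl carbon C2, which holds O8 and a second nitrogen bearing a hydrogen and a phenyl ring with a trifluoromethyl group opposite the attachment point. C5 and N3 are bonded to each other, and both substituents therefore stand on neighbouring ring atoms. The motion is a piperidine ring leaving its chair. The moving chain runs from C5 through C1, C4, C7 and C9 to N3, and it holds every ring atom. Both energies and geometries were computed with a neural network potential named OrbMol v2. The drawing is the same at both ends and leaves several matters open. Which way does C6 point from C5 in the starting chair? What form does the ring reach? Does N3 keep its geometry along the way, and does the urea stay in line with the ring nitrogen about N3-C2?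

The chair is the one in which C6 on C5 is axial. A chair lies at the start and a boat-like form at the end. The potential approximates ωB97M-V/def2-TZVPD. In the chair the sum of the three bond angles at N3 is about 350°, at the top of the barrier 360°, in the boat-like form about 355°. The departure from flat about N3-C2 measures about 10° at the top of the barrier. Gas-phase electronic energy is meant, measured from the starting form. Leaving the starting form, the ring makes a climb of 6.4 kcal/mol to the saddle point. The path started from one initial conformer. Counted from the start, the final form is 2.3 kcal/mol higher. From the boat-like form the ring faces a barrier of 4.1 kcal/mol for the way back. Whether this chair is the lower of the two was not computed. Other ways out of this chair, and the other chair, were not computed.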